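Bonds to make: `Clc1cccc([N:6]=[N+:9]=[N-:8])c1` and `C[C:7]#[C:4]c1ccoc1` have to be joined by two new bonds, one from N6 and one from N8, each ending on a carbon of the triple bond C7-C4. Nothing is drawn as breaking outright. The azide chain N6, N9, N8 stays in one piece, the two alkyne carbons stay bonded to each other, and all five atoms end up in a new five-membered ring of three nitrogens and two carbons.

Who sits where, for later: N6 carries the chlorophenyl ring, N9 is the middle nitrogen with the formal plus charge, and N8 is the terminal nitrogen with the formal minus charge. On the alkyne, C7 carries the methyl group and C4 carries the furan ring. Both molecules have two different ends, and that gives two possible pairings.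

Path 1 pairs N6 with C7 and N8 with C4. Its product is `C[c:7]1[c:4](-c2ccoc2)[n:8][n:9][n:6]1-c1cccc(Cl)c1`, with the methyl-bearing carbon bonded to the aryl nitrogen and the furan-bearing carbon bonded to the terminal nitrogen. Path 2 crosses the pairing, N6 with C4 and N8 with C7. Its product is `Cc1nnn(-c2cccc(Cl)c2)c1-c1ccoc1`, with the furan-bearing carbon now on the aryl nitrogen.

Open questions to work through. How far have the two new bonds come at each transition state? How high is each barrier, and which pairing has the lower one? Do the charges on the reacting atoms set the two transition states apart? Do the two products differ in energy?

Notation note, needed before any talk of progress: bond orders are Wiberg bond orders in the IAO basis and charges are IAO charges, at B3LYP-D3(BJ)/def2-SVP.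

Path 1 now. At its transition state the reacting atoms form a ring of five atoms. Reading the distances of the two new bonds, N8-C4 at the transition state of path 1, 2.13 Å, is shorter than N6-C7, 2.28 Å. Has one of them come further along than the other? On progress, N8-C4 and N6-C7 are about equally far along at the transition state of path 1.

Path 2 next, with the crossed pairing. In the optimised structure, N8-C7 at the transition state of path 2, 2.08 Å, is shorter than N6-C4, 2.32 Å.

Where does each transition state stand along its own path? The transition state is early in both paths.

The two paths begin from the same two molecules, which lets me set their barriers side by side. Convention for everything below: unless something else is named, barriers are counted from the separated molecules and given in electronic energy, in the gas phase, at ωB97M-V/def2-TZVP//B3LYP-D3(BJ)/def2-SVP. How high are they, then? Going from path 2 to path 1 raises the barrier in electronic energy above the separated molecules at ωB97M-V/def2-TZVP//B3LYP-D3(BJ)/def2-SVP in the gas phase by 1.8 kcal/mol, from 19.5 kcal/mol to 21.3 kcal/mol. In the calculation, path 2 is favoured over path 1, of the paths computed.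

What differs between the two transition states? Start with the nitrogens that take the new bonds: the two paths are about the same in the charge on N6 and the charge on N8, all at the transition state. The pairing itself is the difference at the other end, with N8 going to C4 on path 1 and to C7 on path 2. Worth noting the alkyne carbons, then. At the saddle point of the uncrossed pairing they carry a charge of 0.00 e on C7 at the transition state of path 1 and a charge of -0.06 e on C4. The crossed pairing has a charge of -0.03 e on C4 at the transition state of path 2 and a charge of -0.02 e on C7.

And the two products? The reaction energy in electronic energy between the separate, relaxed molecules of the two sides at ωB97M-V/def2-TZVP//B3LYP-D3(BJ)/def2-SVP in the gas phase on path 2, -70.0 kcal/mol, and that on path 1, -70.2 kcal/mol, are about the same.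

For the second pair of barriers, the barrier in electronic energy above the separated molecules at B3LYP-D3(BJ)/def2-SVP in the gas phase on path 1, 15.5 kcal/mol, is higher than that on path 2, 13.3 kcal/mol.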